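`c1coc([CH2:4][OH:3])n1.C[C:2](C(F)(F)F)=[O:6]`

C4 of the alcohol `c1coc([CH2:4][OH:3])n1` carries the hydroxyl group O3-H3, two hydrogens, one of them named H4, and a ring carbon. That ring carbon stands between the ring oxygen and the ring nitrogen. The ring itself has five members. C2 of the ketone `C[C:2](C(F)(F)F)=[O:6]` carries a methyl group, a trifluoromethyl group and the doubly bonded oxygen O6. C2 bears no hydrogen in this molecule. The reaction as drawn is `c1coc([CH2:4][OH:3])n1.C[C:2](C(F)(F)F)=[O:6]>>c1coc([CH:4]=[O:3])n1.C[C@H:2](C(F)(F)F)[OH:6]`. As drawn, from left to right, this step is an uncatalysed transfer of two hydrogens from an alcohol to a carbonyl group.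

Two hydrogens change partners, and the labels tell them apart. H4 is bound to carbon on both sides of the equation: H4-C4 breaks and H4-C2 forms. H3 is bound to oxygen on both sides: O3-H3 breaks and H3-O6 forms. The alcohol gives up one hydrogen from its carbon and one from its oxygen, and the ketone receives the carbon-bound hydrogen at its carbon and the oxygen-bound hydrogen at its oxygen. In the same step C4-O3 rises to a double bond and C2-O6 drops to a single bond. Each oxygen stays on its own carbon, O3 on C4 and O6 on C2. The carbon skeletons of both molecules stay as drawn, and no bond between heavy atoms joins one molecule to the other. The ring, the methyl group and the trifluoromethyl group keep all their bonds.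

The new aldehyde `[O:3]=[CH:4]c1ncco1` has C4 bearing its remaining hydrogen, the ring carbon and the doubly bonded O3. The new alcohol `C[C@@H:2]([OH:6])C(F)(F)F` has C2 bearing the former H4, a hydroxyl group, the methyl group and the trifluoromethyl group: four different groups, drawn as one enantiomer.

Counted from the separated molecules; in this class two molecules meet at the saddle point; all at B3LYP-D3(BJ)/def2-SVP, geometries and harmonic frequencies too, as ideal gases at 298.15 K and 1 atm each. From electronic to Gibbs free energy a barrier adds three changes: zero-point energy, thermal enthalpy, and entropy times minus the temperature. The barrier goes from 19.6 kcal/mol in electronic energy to 30.8 kcal/mol in free energy: by +11.2 kcal/mol. The entropy term alone comes to +14.8 kcal/mol: at the saddle point two molecules move as one unit, and free motion has turned into vibration. Four in five of 91 counted reactions of the class show a correction from +8.9 kcal/mol to +10.4 kcal/mol, median +9.7 kcal/mol; here it lies over that range. Adding 9.7 kcal/mol to the electronic barrier of each of these reactions gave the one in free energy to within 0.8 kcal/mol in at least four cases in five: the margin to keep. Here: 19.6 kcal/mol plus 9.7 kcal/mol makes 29.3 kcal/mol, against 30.8 kcal/mol computed: 1.5 kcal/mol apart, outside the margin. With the geometries unchanged, a better level, ωB97M-V/def2-TZVP, gives this step an electronic barrier of 30.7 kcal/mol.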